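`C=CC[N+:9](=[CH2:5])[O-:6].C/[CH:8]=[CH:3]/C(F)(F)F`

The bonds change within a ring of five atoms, C5, N9, O6, C3 and C8, and the calculated saddle point has the endo shape. Endo and exo go by the alkene's methyl group here, and not by its trifluoromethyl group. In `C=CC[N+:9](=[CH2:5])[O-:6]` the methylene carbon C5 is doubly bonded to N9, which carries the formal positive charge, an allyl group and the negatively charged O6. The partner `C/[CH:8]=[CH:3]/C(F)(F)F` holds the double bond C8-C3, with a methyl group on C8 and the trifluoromethyl group on C3. On the way to `C=CC[N:9]1[CH2:5][C@H:8](C)[C@@H:3](C(F)(F)F)[O:6]1`, C5-C8 forms and O6-C3 forms, while C5-N9 drops to a single bond and C8-C3 drops to a single bond.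

How high is the barrier of this step, and how does the answer depend on the kind of energy quoted and on the point from which the climb is counted? One convention must be fixed: what follows is electronic energy at ωB97M-V/def2-TZVP on geometries from B3LYP-D3(BJ)/def2-SVP in the gas phase wherever nothing else is named, with each barrier counted from the separated molecules. Under it the saddle point has a 12.1 kcal/mol barrier in electronic energy above the separated molecules at ωB97M-V/def2-TZVP//B3LYP-D3(BJ)/def2-SVP in the gas phase.

The kind of energy is taken up next, one correction at a time. With vibrations included, the result is a 13.8 kcal/mol barrier in electronic energy with zero-point energy above the separated molecules at ωB97M-V/def2-TZVP//B3LYP-D3(BJ)/def2-SVP in the gas phase. The thermal step beyond that gives a 13.0 kcal/mol barrier in enthalpy above the separated molecules at ωB97M-V/def2-TZVP//B3LYP-D3(BJ)/def2-SVP in the gas phase. What does the free energy make of the same saddle point? The computed value is a 27.4 kcal/mol barrier in free energy (harmonic, 1 atm) above the separated molecules at ωB97M-V/def2-TZVP//B3LYP-D3(BJ)/def2-SVP in the gas phase. On the geometry level itself, going from electronic energy to free energy (harmonic, 1 atm) at B3LYP-D3(BJ)/def2-SVP in the gas phase raises the barrier, counted from the separated molecules, by 15.3 kcal/mol. Treating the low modes differently leads to a 27.9 kcal/mol barrier in free energy (low modes after Grimme, 1 atm) above the separated molecules at ωB97M-V/def2-TZVP//B3LYP-D3(BJ)/def2-SVP in the gas phase. The standard state of a free energy for dissolved species is the reference concentration, conventionally one mole per litre, to which every species is referred in place of the reference pressure of a gas. With that reference the harmonic treatment yields a 25.5 kcal/mol barrier in free energy (harmonic, 1 M) above the separated molecules at ωB97M-V/def2-TZVP//B3LYP-D3(BJ)/def2-SVP in the gas phase.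

There remains the starting point of the count. From where else can the climb to this saddle point be counted? For the second starting point the calculation finds a 15.1 kcal/mol barrier in electronic energy above the complex of the two partners at ωB97M-V/def2-TZVP//B3LYP-D3(BJ)/def2-SVP in the gas phase. In free energy the same zero gives an 18.4 kcal/mol barrier in free energy (harmonic, 1 M) above the complex of the two partners at ωB97M-V/def2-TZVP//B3LYP-D3(BJ)/def2-SVP in the gas phase. How far apart do the two zeros lie on the geometry level? There, counted from the complex of the two partners the barrier in electronic energy at B3LYP-D3(BJ)/def2-SVP in the gas phase is 5.7 kcal/mol higher than counted from the separated molecules. One caution: in a basis of this size each partner borrows the other's basis functions once the two are close, which lowers the complex and the transition state by a few kcal/mol against the separated molecules (basis-set superposition).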